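`O=[S@:7]1[CH2:2][CH:1]=[CH:5][C@@H:6](c2ccc(Cl)cc2)[O:3]1>>O=[S:7]=[O:3].Clc1ccc(/[CH:6]=[CH:5]/[CH:1]=[CH2:2])cc1`

`O=[N+]([O-])c1cccc([C@H:6]2[CH:5]=[CH:1][CH2:2][S@@:7](=O)[O:3]2)c1>>O=[N+]([O-])c1cccc(/[CH:6]=[CH:5]/[CH:1]=[CH2:2])c1.O=[S:7]=[O:3]`

Each of the two reactions drawn here, read from left to right, is a retro-hetero-Diels-Alder loss of sulfur dioxide from a sultine to a diene.

The two structures differ in one group, the aryl group on C6: the 4-chlorophenyl member carries a chlorine on the phenyl ring, at the carbon opposite the point of attachment, and the 3-nitrophenyl member carries a nitro group on the phenyl ring, at a carbon separated from the point of attachment by one ring carbon. Each reactant contains a six-membered ring of S7, C2, C1, C5, C6 and O3. S7 bears a further oxygen, doubly bonded and outside the ring; C2 is a methylene carbon, C1-C5 is the carbon-carbon double bond of the ring, and C6 carries one hydrogen and the aryl group. Two bonds break in each reaction, C2-S7 and C6-O3, and none forms. In the same step, C2-C1 rises to a double bond, C5-C6 rises to a double bond, O3-S7 rises to a double bond, and C1-C5 drops to a single bond. The aryl group is bonded directly to C6, an atom at which a bond breaks; the chlorine and the nitro group stand further off, on the aryl ring. The products of each reaction are sulfur dioxide, which holds S7, O3 and the other oxygen, and a diene with the carbon chain C2, C1, C5, C6, its C5-C6 double bond trans and the aryl group of that member on C6.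

One set of geometries, from B3LYP-D3(BJ)/def2-SVP, serves both kinds of energy, and the harmonic frequencies come from there too; both members' barriers are counted from the reactant at its lowest located minimum; the barriers are given at B3LYP-D3(BJ)/def2-SVP, in the gas phase, all of them; two barriers that lie 1.0 kcal/mol or less apart count as too close to call; 298.15 K and 1 atm, ideal gas, are the conditions of the free energies.

In electronic energy one finds a barrier of 16.3 kcal/mol for the 4-chlorophenyl member and of 17.2 kcal/mol for the 3-nitrophenyl member; at 0.9 kcal/mol apart the two are too close to call.

In free energy the barrier is 14.2 kcal/mol for the 4-chlorophenyl member and 15.3 kcal/mol for the 3-nitrophenyl member: the 4-chlorophenyl member has the lower barrier, by 1.1 kcal/mol.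

Going from electronic energy to free energy, the barrier of the 4-chlorophenyl member moves by -2.1 kcal/mol, that of the 3-nitrophenyl member by -1.9 kcal/mol: the gap (the 3-nitrophenyl member's barrier less the 4-chlorophenyl member's) goes from +0.9 kcal/mol to +1.1 kcal/mol and so moves by 0.2 kcal/mol.

Among 289 counted pairs that 249 reactions of the class form, the sizes of the moves have these medians: 1.9 kcal/mol for a barrier, 0.3 kcal/mol for a gap; for eight of ten gaps the move is 0.6 kcal/mol or less; the order that is called in electronic energy, in 148 pairs, stands in free energy in 138, is turned round in none and is too close to call in 10; the count takes in this pair too.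

For a further pair of this class, carry the gap over from electronic energy to free energy unchanged and allow 0.6 kcal/mol, which covers eight cases of ten; a single barrier is another matter: its median move, 1.9 kcal/mol, is at least twice the gap's, 0.3 kcal/mol; these numbers are on the change of the kind of energy alone, not on how true the harmonic treatment is.

For this pair the gap's move is 0.2 kcal/mol: within the 0.6 kcal/mol that covers eight cases of ten; the order of the two is too close to call in electronic energy and called in free energy, with the 4-chlorophenyl member the lower.

How often such an estimate holds was counted on some computed cases of the class; for further cases it may hold less often.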